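The cyano member is drawn as `N#C[c:4]1[cH:3][cH:7]o[cH:1]1.C[N:8]=[O:2]>>C[N:8]1[C@@H:1]2O[C@@H:7]([CH:3]=[C:4]2C#N)[O:2]1`, the methoxy member as `CO[c:4]1[cH:3][cH:7]o[cH:1]1.C[N:8]=[O:2]>>CO[C:4]1=[CH:3][C@H:7]2O[C@@H:1]1[N:8](C)[O:2]2`. One class holds both reactions shown: taken from left to right as drawn, either one is a hetero-Diels-Alder reaction of a diene with a heterodienophile.

The cyano member and the methoxy member share one left-hand partner, nitrosomethane, in which N8 carries the methyl group and a double bond to O2. Its companion on the left-hand side is in each member a furan: a five-membered ring in which the ring oxygen joins C1 and C7. The right-hand side of each member is one bicyclic molecule. It has two bonds that the left-hand side lacks: C1-N8 and C7-O2 form. No pair of atoms loses its connection. C1-C4 drops to a single bond, C3-C7 drops to a single bond, N8-O2 drops to a single bond, and C4-C3 rises to a double bond. The ring oxygen now bridges C1 and C7, and a six-membered ring runs through C1, N8, O2, C7, C3 and C4. The one group changed is the substituent on C4: cyano in the cyano member, methoxy in the methoxy member. On each side it stands on C4, an atom whose own bonds to C1 and C3 change. C4 is next to C1, the carbon of the new bond to N8, and C3 separates it from C7.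

Reactants and products keep their gas-phase structures, and the solvent model is applied to these in a single-point calculation; the four reaction energies are electronic energies, computed at B3LYP-D3(BJ)/def2-SVP; a reaction energy is, for both members, the difference between the separate, relaxed molecules of the two sides, left-hand side subtracted from right-hand side; two reaction energies within 1.0 kcal/mol of each other are too close to call; otherwise the more negative one is named as the lower. In the gas phase, -3.2 kcal/mol is computed as the reaction energy of the cyano member, -9.1 kcal/mol as that of the methoxy member: the methoxy member is lower in reaction energy by 5.9 kcal/mol. In a conductor-like polarizable continuum model of acetonitrile the cyano member shows a reaction energy of -2.8 kcal/mol, the methoxy member one of -9.2 kcal/mol; the difference comes to 6.4 kcal/mol, and the lower value belongs to the methoxy member. Run the methoxy member's reaction forwards and the cyano member's backwards, on paper: the energy of that exchange is the methoxy member's reaction energy less the cyano member's. As the medium changes, the cyano member's reaction energy shifts by +0.4 kcal/mol, the methoxy member's by -0.1 kcal/mol; that takes the difference from -5.9 kcal/mol to -6.4 kcal/mol: a change of 0.5 kcal/mol. The count for this class covers 479 pairs built from 470 reactions: a pair's difference changes by a median of 0.6 kcal/mol, against 2.1 kcal/mol for a reaction energy alone, both as sizes; in eight pairs out of ten the change is 1.3 kcal/mol or less; of 337 pairs with a lower member in the gas phase, that member is still the lower in the conductor-like model of acetonitrile in 318, the other one in 1, and the call is too close in 18; that count includes this pair. If the pair is a new one of this class, take the difference in the conductor-like model of acetonitrile to be its value in the gas phase: within 1.3 kcal/mol of that value eight times out of ten; the lower member stays the lower in 318 of 337 pairs that can be ranked; the 0.6 kcal/mol of a difference compares with 2.1 kcal/mol for a reaction energy on its own: at least double; the 1.3 kcal/mol reflects how the differences scatter, not how accurate the continuum model is. Held against that rule, this pair's difference changes by 0.5 kcal/mol, within the rule's 1.3 kcal/mol; and the methoxy member keeps the lower reaction energy from the gas phase to the conductor-like model of acetonitrile.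

How often such an estimate holds was counted on some computed cases of the class; for further cases it may hold less often.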